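What exactly changes, bond by bond, in the step `CS[C@@H]1C[C@:9]2(c3ccccc3)[N:7]=[CH:5][C@H:6]1[N:8]=[N:3]2>>CS[C@@H]1C[C:9](c2ccccc2)=[N:7][CH:5]=[CH:6]1.[N:8]#[N:3]`?

Start with the groups on the atoms that react. C9 carries a phenyl group and is bonded to N3, N7 and a methylene carbon. C6 carries one hydrogen and is bonded to N8, C5 and the carbon that bears the methylthio group. C5 also carries one hydrogen, and its neighbour N7 bears no substituent.

The step drawn here, read from left to right, is a retro-Diels-Alder loss of dinitrogen from the bicyclic adduct of an azine and an alkene.

The molecule on the left is that adduct. C9 and C6 are its bridgeheads, and three bridges of two atoms each join them. In one bridge, N3 and N8 are joined by a double bond. In the second, N7 and C5 are also joined by a double bond. The third holds the methylene carbon and the carbon with the methylthio group, joined by a single bond.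

Two molecules stand on the right. One is dinitrogen, made up of N3 and N8. The other is a six-membered ring with one nitrogen atom in it, a phenyl group on a carbon next to that nitrogen, and a methylthio group on another ring carbon.

Two bonds break: C9-N3 and C6-N8. No pair of atoms that stands apart on the left is bonded on the right. N3-N8 rises to a triple bond. C9-N7 rises to a double bond, C6-C5 rises to a double bond, and C5-N7 drops to a single bond.

The energies are electronic, in the gas phase; the two levels differ in how the energy is computed, not in the structures: the geometries are those of B3LYP-D3(BJ)/def2-SVP; each reaction energy is taken between the separate, relaxed molecules of the two sides.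

At B3LYP-D3(BJ)/def2-SVP this step's reaction energy is -39.1 kcal/mol; at ωB97M-V/def2-TZVP it is -39.6 kcal/mol; that is a shift of -0.5 kcal/mol.

In this class, with 538 steps counted, shifts run from -3.6 kcal/mol to -2.4 kcal/mol in eight cases of ten, with a median of -3.1 kcal/mol; this step, one of those counted, lies over that span.

As to a further step of the class, its reaction energy at B3LYP-D3(BJ)/def2-SVP less 3.1 kcal/mol stands for the one at ωB97M-V/def2-TZVP; 0.7 kcal/mol is the margin (how far that span reaches from its median); the margin is on the shift between the two levels alone, not on how accurate either level is.

Worked on this step, -39.1 kcal/mol less 3.1 kcal/mol makes -42.2 kcal/mol; at ωB97M-V/def2-TZVP the calculation gives -39.6 kcal/mol, a gap of 2.6 kcal/mol, outside the margin.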